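In `C[Si:7](C)(C)[N:9]1CC[C@@H](C(=O)C(F)(F)F)[C:4]1=[O:5]>>C[Si:7](C)(C)[O:5][C:4]1=[N:9]CC[C@H]1C(=O)C(F)(F)F`, the bond to be made is Si7-O5 and the bond to be broken is Si7-N9: the silicon atom Si7, which carries three methyl groups, passes from the ring nitrogen N9 to the carbonyl oxygen O5 of the same molecule. The reactant is a five-membered cyclic amide. Its ring runs from N9 through two methylene carbons to a methine carbon, and from there to the carbonyl carbon C4, which is joined back to N9. N9 bears the trimethylsilyl group and no hydrogen. C4 stands between N9 and O5: the atom that gives up silicon and the atom that receives it are both joined to this one carbon. The methine carbon next to C4 bears one hydrogen and a trifluoroacetyl group, whose carbonyl carbon is joined to a trifluoromethyl group. In the product's ring, N9-C4 rises to a double bond, and C4-O5 drops to a single bond, which leaves N9 with its two ring bonds and O5 with silicon and C4 as its neighbours.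

The numbers of 31 reactions of our own computing, each, as drawn, a 1,3-shift of a silyl group from nitrogen to oxygen, stand together on a card (a summary in numbers, counted over reactions of one class) of this reaction's class; all of them start from a carboxamide with a silyl group on nitrogen; in all they have 12 to 18 non-hydrogen atoms. The level is ωB97M-V/def2-TZVP//B3LYP-D3(BJ)/def2-SVP in the gas phase, the energies are electronic, and a barrier counts from the minimum at the reactant end of the path. Half of the card's barriers lie under 18.5 kcal/mol, half over it; the middle eight tenths reach from 12.9 kcal/mol to 20.1 kcal/mol. As an estimate for a member left out, the median of the others has a mean absolute error of 2.6 kcal/mol; for 55% of the members it lies within two kcal/mol. Without this reaction in the count the card's median, its estimate, is 18.3 kcal/mol. 25.9 kcal/mol is the barrier from this reaction's own calculation. This barrier lies over the upper end of the span in which eight of ten of the card's barriers lie. By 7.6 kcal/mol the estimate is too low: a miss larger than the card's mean error, 2.6 kcal/mol. At the saddle point, eight of ten of the card's reactions show Si7-O5 at 1.99 Å to 2.06 Å; estimate 2.04 Å, calculation 2.04 Å; eight of ten of the card's reactions show Si7-N9 at 2.02 Å to 2.11 Å; estimate 2.08 Å, calculation 2.12 Å.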